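Straight off the drawing of `Cl[C:10]([CH:7]=[C:4]=[O:6])=[O:2].Cl[C:1]#[CH:3]>>Cl[c:10]1[cH:7][c:4](=[O:6])[cH:3][c:1](Cl)[o:2]1`: a chlorine sits on C1 and a hydrogen on C3; O2 is the carbonyl oxygen on C10, an acid chloride carbon that carries the other chlorine and is joined to C7; C4 is the ketene carbon next to C7. As drawn, from left to right, this step is a [4+2] cycloaddition of an alpha-oxoketene with an alkyne to a 4H-pyran-4-one. The molecule `[O:6]=[C:4]=[CH:7][C:10](=[O:2])Cl` is a ketene with a hydrogen and the acid chloride group on C7, and `[CH:3]#[C:1]Cl` is a terminal alkyne. The product `[O:6]=[c:4]1[cH:7][c:10](Cl)[o:2][c:1](Cl)[cH:3]1` is a six-membered ring with O2 as its ring oxygen and O6 as a carbonyl oxygen on C4. Two bonds form, O2-C1 and C4-C3. O2-C10 and C7-C4 each drop to a single bond, C10-C7 rises to a double bond, and C1-C3 goes from triple to double. Every barrier is taken from the separated molecules; one level serves throughout, B3LYP-D3(BJ)/def2-SVP, and the energies are electronic; the structures are the gas-phase ones throughout, and a solvent model is laid on them in single-point calculations. This step's barrier stands at 16.2 kcal/mol in the gas phase and at 16.0 kcal/mol in a conductor-like polarizable continuum model of acetonitrile, and the shift is -0.2 kcal/mol. Taking the 277 counted steps of the class together, a median shift of +2.6 kcal/mol is found, and a span of +1.4 kcal/mol to +3.3 kcal/mol for eight of ten; this step, itself counted, lies below that span. If a further step of this class is in question, add 2.6 kcal/mol to its barrier in the gas phase to estimate the one in the conductor-like model of acetonitrile; the margin that goes with the estimate is 1.2 kcal/mol, the farthest that the span runs from its median; such a margin leaves the continuum model's own error aside. This step's barrier by the rule is 16.2 kcal/mol plus 2.6 kcal/mol, which is 18.8 kcal/mol; the calculation in the conductor-like model of acetonitrile gives 16.0 kcal/mol; the two lie 2.8 kcal/mol apart, outside the margin; the barrier in the gas phase, left as it is, lies 0.2 kcal/mol from the value computed in the conductor-like model of acetonitrile: nearer than the rule's estimate. B3LYP-D3(BJ)/def2-SVP puts this step's gas-phase barrier too low: on the same geometries ωB97M-V/def2-TZVP gives 24.0 kcal/mol.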